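Take the bonds that have to be made and broken, and read them off the step as drawn: `COC(OC)[C:2]#[N+:5][N-:3][C:9](C(F)(F)F)=[CH2:8]>>COC(OC)[C:2]1=[N:5][N:3]=[C:9](C(F)(F)F)[CH2:8]1`. Count with me. One bond forms, C2-C8, and no bond is drawn as breaking outright. The other drawn changes are changes of bond multiplicity. C9-C8 drops to a single bond. N3-C9 rises to a double bond. C2-N5 is a triple bond on the left and a double bond on the right. N3-N5 is drawn single on both sides.

Now look at what sits on these atoms. C2 carries a carbon with two methoxy groups on it. C9 carries the trifluoromethyl group, and C8 is a methylene end, with two hydrogens on both sides of the arrow. On the left, N5 has a formal plus charge and N3 a formal minus charge; on the right, both are neutral. You can walk the chain C2, N5, N3, C9, C8 in that order, and the new bond joins its two ends. The product is a five-membered ring with two neighbouring nitrogens in it. In that ring, N5 is double-bonded to C2 and N3 is double-bonded to C9.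

The step drawn here, read from left to right, is a 1,5-electrocyclisation of an N-vinyl nitrile imine.

You need two conventions now. For everything that comes, the level is B3LYP-D3(BJ)/def2-SVP in the gas phase, the energies are given in electronic energy and a barrier is counted from the minimum at the reactant end of the path, unless something else is named. Also, by bond order is meant the Wiberg bond order in the IAO basis, by charge the IAO charge.

Follow one thing along the path, the gap between C2 and C8. How wide is it on the way up? At 2% of the stretch of the path in which the bonds change, the electronic energy at B3LYP-D3(BJ)/def2-SVP in the gas phase is 13.6 kcal/mol above the minimum at the reactant end of the path, with C2-C8 at 2.65 Å (bond order 0.14).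

Where does the transition state lie? 32% of the stretch of the path in which the bonds change lies before the transition state. And how do you grade that position? Judged by how far the bond change has come at the transition state, 27% (under 40% early, over 60% late), the transition state is early; the per cent of the stretch says where it lies on the way, which is another measure.

How high is the saddle point? The calculation gives an 18.0 kcal/mol barrier at B3LYP-D3(BJ)/def2-SVP in the gas phase, in electronic energy, above the minimum at the reactant end of the path, and right beside it stands a 15.1 kcal/mol barrier at ωB97M-V/def2-TZVP//B3LYP-D3(BJ)/def2-SVP in the gas phase, in electronic energy, above the minimum at the reactant end of the path.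

The path runs in one stage.

Where along the stretch has C2-C8 come midway? C2-C8 has made half of its change by 49% of the stretch of the path in which the bonds change.

Stay with C2 and C8 on the other side of the saddle point. At 96% of the stretch of the path in which the bonds change, the electronic energy at B3LYP-D3(BJ)/def2-SVP in the gas phase is 19.3 kcal/mol below the minimum at the reactant end of the path, with C2-C8 at 1.66 Å (bond order 0.95).

The path goes on beyond the point at 96% of that stretch: the energy there is still 17.8 kcal/mol above the minimum at the product end of the path. The whole step comes to a -37.1 kcal/mol reaction energy at B3LYP-D3(BJ)/def2-SVP in the gas phase, in electronic energy, between the minima at the two ends of the path. B3LYP-D3(BJ)/def2-SVP puts this step's reaction energy too high: on the same geometries ωB97M-V/def2-TZVP gives -48.3 kcal/mol.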